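`O=[S:6]1(=O)[CH2:9][CH:7]=[CH:3][C@H:2]1c1ccccn1`

Note to self on the sulfone ring opening. The ring sulfur S6 carries two oxygens, and its two ring neighbours differ: C9 is a plain methylene, while C2 carries a hydrogen and a six-membered ring with one nitrogen, joined through the carbon next to that nitrogen. The reaction as drawn: `O=[S:6]1(=O)[CH2:9][CH:7]=[CH:3][C@H:2]1c1ccccn1>>O=[S:6]=O.c1ccc(/[CH:2]=[CH:3]/[CH:7]=[CH2:9])nc1`. Going round the sulfone ring gives S6, C2, C3, C7, C9, so five atoms, with the ring double bond between C3 and C7. The nitrogen ring therefore stands on a carbon that touches both the sulfur and the alkene carbon C3, and C2 is the one stereocentre of the sulfone ring. On the right side there are two molecules: sulfur dioxide, made of S6 and its two oxygens, and an open chain running from the nitrogen ring through C2, C3 and C7 to the terminal methylene C9. What has to happen to get from left to right? S6 has to part from both ring neighbours, so C2-S6 and C9-S6 break. The four carbons keep their sequence, and no bond appears between atoms that were apart. The bond orders along the chain have to change instead: C3-C2 rises to a double bond, C9-C7 rises to a double bond, and C7-C3 drops to a single bond. The drawn product has C3-C2 trans, with the nitrogen ring and C7 on opposite sides, and it has no stereocentre left. How high is the saddle point of this step?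

No structure was relaxed in a solvent: each number there rests on single points at the gas-phase geometries and is set against the gas phase; energies are electronic, at B3LYP-D3(BJ)/def2-SVP, the barrier counted from the minimum at the reactant end of the path; 0.5 kcal/mol or less counts as about the same. In the calculation, extruding the sulfur dioxide unit from the ring faces a barrier of 15.4 kcal/mol in the gas phase. All the bonds that change lie in the sulfone ring, and the nitrogen ring keeps every bond it has. In acetonitrile the conductor-like model raises the barrier by 0.8 kcal/mol and SMD raises it by 0.6 kcal/mol. In toluene the conductor-like model raises the barrier by 0.5 kcal/mol and SMD leaves it unchanged to the tenth of a kcal/mol: both count as about the same as in the gas phase. Acetonitrile and toluene leave the barrier about where the other does, 0.3 kcal/mol apart, both in the conductor-like model. The two oxygens stay on S6 and leave the ring with it. The charges are IAO charges. The labelled atoms are, as drawn, the ring sulfur S6 and the ring carbons C2, C3, C7 and C9: C2-S6 and C9-S6 break, C3-C2 and C9-C7 rise to double bonds, and C7-C3 drops to a single bond. At the transition state the labelled atoms bear 0.61 e less charge, signs aside, than at the reactant end of the path. Take 100 steps computed alike whose labelled atoms bear over 0.10 e less charge, signs aside, at the transition state: acetonitrile in the conductor-like model lowers the barrier in 31 of them, leaves it about the same in 37 and raises it in 32; this step is among the 32 with the higher barrier; in SMD acetonitrile raises this step's barrier. This step's gas-phase barrier is better taken from ωB97M-V/def2-TZVP, which on the same geometries gives 28.8 kcal/mol.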